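In `CC[S:4][O:1][CH2:2][C:8]#[C:5]Cc1ccccc1>>CC[S@:4](=[O:1])[C:5](Cc1ccccc1)=[C:8]=[CH2:2]`, C5-S4 has to be made and C2-O1 has to be broken. As drawn, from left to right, this step is a [2,3]-sigmatropic rearrangement of a propargylic sulfenate to an allenyl sulfoxide.

What is the reactant? It is `CC[S:4][O:1][CH2:2][C:8]#[C:5]Cc1ccccc1`. Its sulfur, S4, carries an ethyl group and a single bond to O1. O1 is joined to the methylene carbon C2, and C2 to the alkyne carbon C8. C8 is triple-bonded to C5, the other alkyne carbon, which bears a benzyl group.

What is new in the product, `[CH2:2]=[C:8]=[C:5](Cc1ccccc1)[S@@:4](=[O:1])CC`? S4 now bears the ethyl group, O1 and C5, and O1 is bonded to sulfur alone. O1-S4 rises to a double bond. C8-C2 rises to a double bond. C5-C8, triple in the reactant, is a double bond here. C5, C8 and C2 now form the allene, with the benzyl group and sulfur on C5 and C2 a terminal methylene.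

What do the reacting atoms form at the saddle point? There they form a ring of five atoms: S4, O1, C2, C8 and C5.

Counted from the reactant at its lowest located minimum: electronic energies, gas phase, geometries from B3LYP-D3(BJ)/def2-SVP throughout. At B3LYP-D3(BJ)/def2-SVP this step's barrier is 20.1 kcal/mol, at B3LYP-D3(BJ)/def2-TZVP 14.2 kcal/mol: a move by -5.9 kcal/mol. In its class 138 steps are computed alike, median move -5.2 kcal/mol; eight of ten of those steps lie between -6.1 kcal/mol and -4.3 kcal/mol: this step lies inside that span. The rule to carry over to a next step of this class computed alike: barrier at B3LYP-D3(BJ)/def2-SVP plus the class's median gives the barrier at B3LYP-D3(BJ)/def2-TZVP, within 0.9 kcal/mol for eight of ten or more of the steps counted. With nothing added this step's barriers at B3LYP-D3(BJ)/def2-SVP and at B3LYP-D3(BJ)/def2-TZVP lie 5.9 kcal/mol apart; adding the median gives 14.9 kcal/mol and leaves 0.7 kcal/mol: within the allowance. None of the 138 steps counted is this step.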